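The step to read is `CC[C:1]1=[CH:2][CH:6]=[CH:8]C1.C1COC([CH:7]=[O:4])O1>>CC[C@@:1]12C[C@@H:8]([CH:6]=[CH:2]1)[O:4][C@H:7]2C1OCCO1`. In the five-membered carbon ring of `CC[C:1]1=[CH:2][CH:6]=[CH:8]C1`, C1 carries an ethyl group and C8, at the other end of the two double bonds, carries a hydrogen. A ring methylene joins C8 back to C1. In `[O:4]=[CH:7]C1OCCO1`, the carbonyl carbon C7 carries a hydrogen and a five-membered ring with two oxygens in it, attached through the ring carbon that stands between those oxygens. O4 is the carbonyl oxygen.

Which atoms meet? C1-C7 forms and C8-O4 forms. The carbon with the ethyl group is thus joined to the carbonyl carbon, and the ring end that carries a hydrogen takes the carbonyl oxygen. C7-O4 drops to a single bond. C1-C2 and C6-C8 drop to single bonds, and C2-C6 rises to a double bond. As drawn, from left to right, this step is a hetero-Diels-Alder reaction of a diene with a heterodienophile.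

Where was the saddle point of this step located? The saddle point and the minima on both sides were optimised at B3LYP-D3(BJ)/def2-SVP, and every other level named here is a single point on those geometries. At the saddle point the reacting atoms form a ring of six atoms, and the shape is endo.

How high does that saddle point stand? Unless something else is named, an energy here is an electronic energy at B3LYP-D3(BJ)/def2-SVP in the gas phase and a barrier is counted from the separated molecules. The calculation arrives at a barrier of 9.2 kcal/mol in electronic energy above the separated molecules at B3LYP-D3(BJ)/def2-SVP in the gas phase.

What do the single points give for the same saddle point? The first of them yields a barrier of 10.7 kcal/mol in electronic energy above the separated molecules at PBE0-D3(BJ)/def2-TZVP//B3LYP-D3(BJ)/def2-SVP in the gas phase. A second single point brings a barrier of 13.6 kcal/mol in electronic energy above the separated molecules at ωB97M-V/def2-TZVP//B3LYP-D3(BJ)/def2-SVP in the gas phase. The third comes to a barrier of 16.4 kcal/mol in electronic energy above the separated molecules at ωB97X-D/def2-TZVP//B3LYP-D3(BJ)/def2-SVP in the gas phase.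

And what lies between the separated reactants and `CC[C@]12C=C[C@H](C1)O[C@H]2C1OCCO1`? The level of the optimisation returns a -14.6 kcal/mol reaction energy in electronic energy between the separate, relaxed molecules of the two sides at B3LYP-D3(BJ)/def2-SVP in the gas phase. The first single point has a -16.5 kcal/mol reaction energy in electronic energy between the separate, relaxed molecules of the two sides at PBE0-D3(BJ)/def2-TZVP//B3LYP-D3(BJ)/def2-SVP in the gas phase. The second has a -16.2 kcal/mol reaction energy in electronic energy between the separate, relaxed molecules of the two sides at ωB97M-V/def2-TZVP//B3LYP-D3(BJ)/def2-SVP in the gas phase. The third has a -12.8 kcal/mol reaction energy in electronic energy between the separate, relaxed molecules of the two sides at ωB97X-D/def2-TZVP//B3LYP-D3(BJ)/def2-SVP in the gas phase.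

How far does each barrier lie from the one at the level of the optimisation? Starting with the first single point, going from B3LYP-D3(BJ)/def2-SVP to PBE0-D3(BJ)/def2-TZVP//B3LYP-D3(BJ)/def2-SVP, in electronic energy in the gas phase, raises the barrier, counted from the separated molecules, by 1.5 kcal/mol. For the second single point, going from B3LYP-D3(BJ)/def2-SVP to ωB97M-V/def2-TZVP//B3LYP-D3(BJ)/def2-SVP, in electronic energy in the gas phase, raises the barrier, counted from the separated molecules, by 4.4 kcal/mol. For the third, going from B3LYP-D3(BJ)/def2-SVP to ωB97X-D/def2-TZVP//B3LYP-D3(BJ)/def2-SVP, in electronic energy in the gas phase, raises the barrier, counted from the separated molecules, by 7.2 kcal/mol.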